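Question: how high is the barrier, and what does the transition state look like, when `[CH2:5]=[N:11][N:2]=[CH2:8]` and `C[CH2:9][CH2:4][OH:3]` exchange an ethyl group and a hydrogen atom to give `C=O` and `[CH2-]/[NH+]=N/CCC`?

The forecaster could see the drawn structures, the list of bonds that change, and the method to be used; it could see no energy, no length and no bond order. What anyone can read from the drawings is this. H3 leaves O3 and is taken up by N2, and C9 with its methyl group leaves C4 and is taken up by C5. What remains of the alcohol is O3 and C4, now drawn with a double bond between them. In the other product C5-N11 and N2-C8 have dropped to single bonds and N11-N2 has risen to a double bond; it carries a formal positive charge on N2 and a formal negative charge on C8.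

The forecaster reasoned that moving a carbon group between two centres should cost a great deal, since the migrating carbon would overlap poorly with both ends at once. It thought that the carbon-carbon bond of the alcohol would resist cleavage. In the forecaster's view neither the nitrogen nor the terminal carbon of the other molecule would pull strongly on what it receives. The forecaster assumed that a charge-separated product should lie above the starting molecules, and it inferred that the saddle point would look like that product. From this it expected a long distance in the breaking carbon-carbon bond and a stretched bond between oxygen and hydrogen.

Now the calculation, beginning with names: partner A is `[CH2:5]=[N:11][N:2]=[CH2:8]`, which bears N2, C5, C8 and N11, and partner B is `C[CH2:9][CH2:4][OH:3]`, which bears H3, O3, C4 and C9. The geometry comes before the energy. The bond from oxygen to hydrogen starts with O3-H3 at 0.98 Å at the reactant end of the path, and the optimised saddle point has O3-H3 at 1.41 Å at the transition state. For this distance, the forecast of 1.30 Å for O3-H3 came out 0.11 Å too short, which counts as a hit. At the receiving nitrogen the same structure shows H3-N2 at 1.14 Å.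

The carbon-carbon bond of the alcohol is the next one to ask about. It sets out with C4-C9 at 1.52 Å at the reactant end of the path and reaches C4-C9 at 2.23 Å at the transition state. The forecast of 2.15 Å for C4-C9 came out 0.08 Å too short, which counts as a hit. The bond that takes up the ethyl group is found as C9-C5 at 2.27 Å.

How high does all this lie? A word on conventions: the level is B3LYP-D3(BJ)/def2-SVP in the gas phase and the energies are given in electronic energy, unless something else is named; a barrier is counted from the separated molecules. Deforming the two molecules is priced separately, and the electronic distortion energy of partner A at B3LYP-D3(BJ)/def2-SVP in the gas phase, 9.8 kcal/mol, is smaller than that of partner B, 119.0 kcal/mol. Against that stands an electronic interaction energy of -67.5 kcal/mol between the two distorted partners at the transition state at B3LYP-D3(BJ)/def2-SVP in the gas phase. The products are reached with a reaction energy in electronic energy between the separate, relaxed molecules of the two sides at B3LYP-D3(BJ)/def2-SVP in the gas phase that comes to 16.0 kcal/mol. The climb itself comes out as a barrier of 61.2 kcal/mol in electronic energy above the separated molecules at B3LYP-D3(BJ)/def2-SVP in the gas phase. Set against this value, the blind forecast of 58.0 kcal/mol for the barrier in electronic energy above the separated molecules at B3LYP-D3(BJ)/def2-SVP in the gas phase came out 3.2 kcal/mol too low.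

What remains is where on the path the saddle point sits. To fix the terms, by bond order is meant the Wiberg bond order in the IAO basis, by charge the IAO charge. For the hydrogen, O3-H3 has covered 67% of the way to its product bond order at the transition state, and H3-N2 has covered 70% of the way to its product bond order. For the ethyl group, C4-C9 has covered 63% of the way to its product bond order, while C9-C5 has covered 36% of the way to its product bond order. Over the set, the four forming and breaking bonds have made 59% of their change in bond order on average. As to the position of the transition state, the blind forecast that the transition state would be late does not hold: the saddle point is central. On the same geometries the more reliable ωB97M-V/def2-TZVP gives this step a barrier of 76.1 kcal/mol and a reaction energy of +23.9 kcal/mol.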